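Which atoms change their bonds when this nitrile imine becomes an azine?

Start with the groups at the reacting atoms as drawn. In the reactant `COC(OC)[C:1]([N-:6][N+:9]#[C:5]C)=[C:7](C)[CH3:10]`, the nitrile carbon C5 carries a methyl group, and the hydrogen H10 sits on C10, a methyl carbon attached to C7. At the other end of the dipole, N6 is attached to C1, which carries a dimethoxymethyl group. The product is `COC(OC)/[C:1](=[N:6]/[N:9]=[CH:5]/C)[C:7](C)=[CH2:10]`.

As drawn, from left to right, this step is a [1,6] shift of hydrogen from a methyl group, cis to the dipole on the far carbon of the vinyl group, to the nitrile carbon of an N-vinyl nitrile imine, giving an azine. This shift is one of two rival steps of this nitrile imine, and this calculation does not show it to beat the other, ring closure to a 4H-pyrazole.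

The chain from C10 through C7, C1, N6 and N9 to C5 has six atoms, and H10 stands at one end of it in the reactant and at the other end in the product. One new bond appears on the product side, H10-C5, and one is gone, H10-C10. Along the chain, the drawing places its multiple bonds differently. C10-C7 rises to a double bond, and C10 becomes a methylene end. C7-C1 drops to a single bond. C1-N6 rises to a double bond. N9-C5, a triple bond in the reactant, drops to a double bond. The reactant is drawn with two formal charges, minus on N6 and plus on N9, and the product is drawn with none.

Geometries, harmonic frequencies and energies are all computed at B3LYP-D3(BJ)/def2-SVP in the gas phase; throughout this class one molecule becomes another; each reaction energy is the difference between the reactant and the product, each at its lowest located minimum: what the product side has, less what the reactant side has; ideal gases, 1 atm for each species, 298.15 K: so the free energies are defined; the entropy term is the step's change of entropy times minus the temperature, and entropy that is lost gives that term a plus sign. This step has an electronic reaction energy of -20.1 kcal/mol; in free energy it stands at -18.6 kcal/mol: a correction of +1.5 kcal/mol. By itself the entropy term is +1.3 kcal/mol: no molecule is gained or lost, so almost none of the free motion becomes vibration, or vibration free motion; beside the entropy term stands +0.2 kcal/mol of zero-point energy and thermal enthalpy. Across all classes, over 17,607 computed steps in which one molecule becomes another (none larger than 26 non-hydrogen atoms), the corrections have +0.1 kcal/mol as their median, and four in five of them lie from -1.6 kcal/mol to +3.1 kcal/mol; without a class to go by, the rule by the count of molecules gives the estimate: the electronic reaction energy itself, with a margin of 3.0 kcal/mol. Within the class, over 99 counted steps, the correction has its median at +1.4 kcal/mol; +0.6 kcal/mol to +2.5 kcal/mol holds four of five; this step lies inside that range. The class's rule gives a further step's reaction energy in free energy as its electronic reaction energy plus 1.4 kcal/mol, and its margin is 1.1 kcal/mol (how far that range reaches from its median: at least four in five of the counted steps stay within that margin); both margins are on the correction between the two kinds of energy, neither on the level's own error; this class's margin exceeds half of its median correction (1.1 kcal/mol against 1.4 kcal/mol): four in five counted steps are corrected the same way, by anything from +0.6 kcal/mol to +2.5 kcal/mol, so the class's rule gives the sign rather than the amount. This step by the count of molecules: -20.1 kcal/mol unchanged, against -18.6 kcal/mol from the calculation, a gap of 1.5 kcal/mol, inside the count's margin of 3.0 kcal/mol. With the class's median instead, -20.1 kcal/mol plus 1.4 kcal/mol makes -18.7 kcal/mol, 0.1 kcal/mol away from the computed -18.6 kcal/mol, inside the class's margin of 1.1 kcal/mol; on this step the class's rule is the closer of the two.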